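Looking at `[CH2:4]=[NH+:1][O-:3]` and `C=[CH:8]C`, the forecaster thought of a group transfer in a single event. The forecaster pictured the nitrone inserting itself into a vinylic carbon-hydrogen bond of the alkene.

The drawn structures say what has to change. In the reactants H8 is bonded to C8, the alkene carbon that also bears the methyl group. In the product `C=[C:8](C)[O:3][NH:1][CH3:4]` that hydrogen is bonded to C4 of the former nitrone, and O3 is bonded to C8. The bond C4-H8 forms, the bond C8-O3 forms, and the bond C8-H8 breaks. The double bond drawn from C8 to the terminal methylene carbon stands in the product as it does in the reactant. The reacting atoms O3, N1, C4, H8 and C8 make a ring of five atoms at the saddle point.

The forecaster reasoned that such a compact ring would give poor orbital alignment. It reasoned that H8 would have to bridge two carbons held close to each other in a strongly bent array. The forecaster argued that a vinylic carbon-hydrogen bond is strong and that its carbon should be poorly set up to release a hydride-like hydrogen. The methyl group on C8 was thought to help somewhat by pushing electron density toward that carbon. The forecaster judged that the tightness of the ring would outweigh this help, so a high barrier was expected. The forecaster assumed that the driving force would be slight. From a high barrier and slight driving force the forecaster concluded that the transition state should be late. It expected C8-H8 to be considerably stretched there and C4-H8 to be already fairly short.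

Now to what the calculation gives, geometry before energies. At the saddle point the calculation places C4-H8 at 1.42 Å and C8-O3 at 1.92 Å and C8-H8 at 1.35 Å at the transition state. To put bond orders beside these lengths, a convention is needed: the charges are IAO charges and the bond orders are of Wiberg's kind, in the IAO basis, at B3LYP-D3(BJ)/def2-SVP on the data set's geometries. The calculation gives C4-H8 with a bond order of 0.45 at the transition state, C8-O3 with a bond order of 0.47 and C8-H8 with a bond order of 0.50. On how far each has come: C4-H8 has made 47% of its change in bond order, and C8-H8 has made 47% of its change in bond order. For the bond from oxygen, C8-O3 has made 45% of its change in bond order. The calculation also returns a synchronicity of 0.99 at the transition state, and at the transition state, C4-H8, C8-O3 and C8-H8 are about equally far along. The two ring bonds that stay in place have their own values: the calculation gives C4-N1 with a bond order of 1.23 at the transition state and N1-O3 with a bond order of 1.18.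

The question of height comes next, and here energies are given in electronic energy at B3LYP-D3/TZVP in the gas phase, unless something else is named, and a barrier is counted from the separate reactants, each as the data set optimised it on its own. The energies are the RGD1 data set's own, at B3LYP-D3/TZVP; the set assigned the saddle point to this reaction with a trained classifier and reports no path followed from it at a DFT level; bond orders and charges are ours, at B3LYP-D3(BJ)/def2-SVP on the data set's geometries. For the forward direction the calculation gives a barrier of 45.3 kcal/mol in electronic energy at B3LYP-D3/TZVP in the gas phase (above the separate reactants, each as the data set optimised it on its own). Between the two sides it gives a reaction energy of -19.1 kcal/mol in electronic energy at B3LYP-D3/TZVP in the gas phase (between the molecules of the two sides, each as the data set optimised it on its own). At this level, and counted from the separate reactants, the calculation gives a larger driving force than the forecaster assumed. For the way back it gives a reverse barrier of 64.4 kcal/mol in electronic energy at B3LYP-D3/TZVP in the gas phase (above the product as the data set optimised it on its own).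

That leaves the four guesses, taken one at a time. On the height: the blind forecast of 50.0 kcal/mol for the barrier in electronic energy at B3LYP-D3/TZVP in the gas phase (above the separate reactants, each as the data set optimised it on its own) came out 4.7 kcal/mol too high. On the forming bond to hydrogen: the blind forecast of 1.35 Å for C4-H8 at the transition state came out 0.07 Å too short, which counts as a hit. On the breaking bond to hydrogen: the forecast of 1.42 Å for C8-H8 came out 0.07 Å too long, which counts as a hit. On the look of the saddle point: the blind forecast that the transition state would be late does not hold: the transition state is central.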